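Start with what sits on the reacting atoms. Partner A is `[CH2-:3]/[N+:4](C)=[CH:1]/C#N`, which bears C1, C3 and N4, and partner B is `[CH2:7]=[CH:9]C(=O)OC`, which bears C7 and C9. In partner A, N4 carries a methyl group and a formal positive charge and lies between two carbons. C3 is a bare methylene end with the formal negative charge, and C1 bears a hydrogen and the cyano group. In partner B, C7 is the unsubstituted methylene end of the double bond and C9 is the carbon that holds the methyl ester. The product `COC(=O)[C@@H:9]1[CH2:7][C@@H:1](C#N)[N:4](C)[CH2:3]1` is a five-membered ring with one nitrogen in it. To get there, C1-C7 forms and C3-C9 forms, and nothing has to break.

What would one guess from the drawing alone? The forecaster reasoned that C7 should be the natural point of attack, since density pushed onto C9 could be taken up by the ester. It thought that C9 would be a poorer place to attack. The forecaster judged C3 to be the main nucleophilic carbon of partner A, and it thought that the cyano group would temper C1. The forecaster concluded that C1-C7 should profit from the electrophilic methylene end and be the further developed of the two new bonds, with C3-C9 expected to be distinctly longer at the saddle point. The forecaster thought that a dipole this high in energy should meet an acrylate with a small intrinsic barrier.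

Now the computed saddle point, which has the exo shape, with the ester carbonyl group s-cis to the reacting C7-C9 double bond. The path runs in one stage. The optimised geometry has C1-C7 at 2.34 Å and C3-C9 at 2.56 Å at the transition state. On the cyano side, the forecast of 2.15 Å for C1-C7 is 0.19 Å shorter than the calculated value. The forecast of 2.45 Å for C3-C9 is 0.11 Å shorter than the calculated value and counts as a hit.

How far has each bond come? For what follows, the bond orders are of Wiberg's kind, in the IAO basis and the charges are IAO charges, at B3LYP-D3(BJ)/def2-SVP. In these terms, the bond order of C1-C7 at the transition state, 0.28, is larger than that of C3-C9, 0.20. As to which bond is further on, the blind forecast that C1-C7 would be further along than C3-C9 at the transition state has the numbers leaning in its favour: they put C1-C7 ahead, though not by enough on every measure for a firm call. Averaged over both, the two forming bonds have made 20% of their change in bond order on average at the transition state, and the transition state is early.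

Which partner gives electrons? The frontier orbitals speak to that: the gap from the HOMO of partner A to the LUMO of partner B at B3LYP-D3(BJ)/def2-SVP, 3.9 eV, is smaller than the gap from the HOMO of partner B to the LUMO of partner A at B3LYP-D3(BJ)/def2-SVP, 6.2 eV. At the saddle point partner A has given up 0.16 e of charge at the transition state.

How high is the climb? A word on conventions: the level is ωB97X-D/def2-TZVP//B3LYP-D3(BJ)/def2-SVP in the gas phase and the energies are given in free energy (harmonic, 1 M), unless something else is named; a barrier is counted from the complex of the two partners. The calculation finds a barrier of 5.2 kcal/mol in free energy (harmonic, 1 M) above the complex of the two partners at ωB97X-D/def2-TZVP//B3LYP-D3(BJ)/def2-SVP in the gas phase. Set against that number, the blind forecast of 12.5 kcal/mol for the barrier in free energy (harmonic, 1 M) above the complex of the two partners at ωB97X-D/def2-TZVP//B3LYP-D3(BJ)/def2-SVP in the gas phase lies 7.3 kcal/mol over the calculated value. The step ends with a reaction energy in free energy (harmonic, 1 M) between the minima at the two ends of the path at ωB97X-D/def2-TZVP//B3LYP-D3(BJ)/def2-SVP in the gas phase that comes to -46.0 kcal/mol.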